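`C[S@@:2]([CH2:7][C:3](c1ccncc1)=[CH2:9])=[O:1]`

Here are the two bonds to watch, C9-O1 to be made and C7-S2 to be broken, in the reaction `C[S@@:2]([CH2:7][C:3](c1ccncc1)=[CH2:9])=[O:1]>>C[S:2][O:1][CH2:9][C:3](c1ccncc1)=[CH2:7]`. As drawn, from left to right, this step is a [2,3]-sigmatropic rearrangement of an allylic sulfoxide or selenoxide (the Mislow-Evans type).

What is the reactant? It is a sulfoxide, and its sulfur, S2, is a stereocentre as drawn. S2 carries three groups: a methyl group, the oxygen O1 by a double bond, and the methylene carbon C7. From C7 the chain runs to C3, and C3 is joined by a double bond to the methylene end C9. What else stands on C3? A pyridine ring, attached through the ring carbon opposite the ring nitrogen. That six-membered ring has no bond that changes in this step. C7 and C9 each bear two hydrogens.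

Now take the changes one by one. What happens at the oxygen? O1 stays on S2, S2-O1 drops to a single bond, and C9-O1 forms as a new bond. What happens at the sulfur's other end? C7-S2 breaks. Along the three carbons, C3-C7 rises to a double bond and C9-C3 drops to a single bond. At the saddle point the reacting atoms form a ring of five atoms: O1, S2, C7, C3 and C9.

What do you have at the end? A sulfenate ester, with S2 now carrying just the methyl group and O1, and a new methylene end at C7. As drawn, S2 is no stereocentre there.

On geometries from B3LYP-D3(BJ)/def2-SVP throughout: electronic energies in the gas phase, with barriers from the reactant at its lowest located minimum. -0.6 kcal/mol: by so much this step's barrier moves from B3LYP/def2-SVP, 12.5 kcal/mol, to B3LYP-D3(BJ)/def2-SVP, 11.9 kcal/mol. The 99 steps of its class computed alike show -0.8 kcal/mol in the median for that change, eight of ten between -1.5 kcal/mol and +0.1 kcal/mol: this step lies inside that span. In eight of ten or more of these steps the class's median, added to the barrier at B3LYP/def2-SVP, gave the barrier at B3LYP-D3(BJ)/def2-SVP to within 0.9 kcal/mol: on a next step of the class computed alike allow for that much. This step's own sum, 11.7 kcal/mol, misses its barrier at B3LYP-D3(BJ)/def2-SVP by 0.2 kcal/mol: within the allowance; without the median added the miss is 0.6 kcal/mol; this step is itself among the 99 steps counted. This step's barrier is better taken from ωB97M-V/def2-TZVP, which on the same geometries gives 24.3 kcal/mol.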